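Read outward from the charged nitrogen in `C[N+:2](C)([CH2:6][CH3:8])[CH-:3][c:1]1ncco1>>[CH2:8]=[CH2:6].C[N:2](C)[CH2:3][c:1]1ncco1`. N2 carries a positive formal charge and holds two methyl groups, the ethyl group through C6, and C3. C3 bears the negative formal charge and is joined to C1, the ring carbon that lies between the nitrogen and the oxygen of a five-membered ring. H8 sits on C8, the terminal carbon of the ethyl group. On the right of the arrow, C6 and C8 have left as ethene, and the former H8 stands on C3 of the tertiary amine. The H8-C3 bond forms, H8-C8 breaks, C6-N2 breaks, and C8-C6 rises to a double bond.

The step drawn here, read from left to right, is an alpha',beta elimination of a free ammonium ylide over five centres, the ylide carbon taking the beta hydrogen, giving an alkene and a tertiary amine.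

The saddle point and the minima on both sides were optimised at B3LYP-D3(BJ)/def2-SVP, and every other level here is a single point on those structures. How high is the barrier of this step? How far does that number differ from level to level, and what happens to the reaction energy? The discussion concerns these levels and this one saddle point alone.

Unless something else is named, barriers are counted from the reactant at its lowest located minimum and given in electronic energy, in the gas phase, at B3LYP-D3(BJ)/def2-SVP.

The shifts come first, taken one functional after another and one basis set after another. To begin with, from B3LYP-D3(BJ)/def2-SVP to PBE0-D3(BJ)/def2-SVP//B3LYP-D3(BJ)/def2-SVP the barrier, counted from the reactant at its lowest located minimum, rises by 2.2 kcal/mol; both barriers are in electronic energy in the gas phase. Next in the sequence, from B3LYP-D3(BJ)/def2-SVP to ωB97X-D/def2-SVP//B3LYP-D3(BJ)/def2-SVP the barrier, counted from the reactant at its lowest located minimum, rises by 6.5 kcal/mol; both barriers are in electronic energy in the gas phase. The third single point is the next case: from B3LYP-D3(BJ)/def2-SVP to ωB97X-D/def2-TZVP//B3LYP-D3(BJ)/def2-SVP the barrier, counted from the reactant at its lowest located minimum, rises by 7.5 kcal/mol; both barriers are in electronic energy in the gas phase. For the fourth, from B3LYP-D3(BJ)/def2-SVP to M06-2X/def2-TZVP//B3LYP-D3(BJ)/def2-SVP the barrier, counted from the reactant at its lowest located minimum, rises by 9.2 kcal/mol; both barriers are in electronic energy in the gas phase. For the fifth, from B3LYP-D3(BJ)/def2-SVP to ωB97M-V/def2-TZVP//B3LYP-D3(BJ)/def2-SVP the barrier, counted from the reactant at its lowest located minimum, rises by 9.6 kcal/mol; both barriers are in electronic energy in the gas phase.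

Now the barriers themselves, in that order of levels. The step starts from a barrier of 16.6 kcal/mol above the reactant at its lowest located minimum, in electronic energy at B3LYP-D3(BJ)/def2-SVP in the gas phase. The first single point returns a barrier of 18.8 kcal/mol above the reactant at its lowest located minimum, in electronic energy at PBE0-D3(BJ)/def2-SVP//B3LYP-D3(BJ)/def2-SVP in the gas phase. The second returns a barrier of 23.1 kcal/mol above the reactant at its lowest located minimum, in electronic energy at ωB97X-D/def2-SVP//B3LYP-D3(BJ)/def2-SVP in the gas phase. The third returns a barrier of 24.1 kcal/mol above the reactant at its lowest located minimum, in electronic energy at ωB97X-D/def2-TZVP//B3LYP-D3(BJ)/def2-SVP in the gas phase. The fourth returns a barrier of 25.8 kcal/mol above the reactant at its lowest located minimum, in electronic energy at M06-2X/def2-TZVP//B3LYP-D3(BJ)/def2-SVP in the gas phase. The fifth returns a barrier of 26.2 kcal/mol above the reactant at its lowest located minimum, in electronic energy at ωB97M-V/def2-TZVP//B3LYP-D3(BJ)/def2-SVP in the gas phase.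

The ethene and the tertiary amine remain to be placed against the reactant. The geometry's own level gives a reaction energy that comes to -13.0 kcal/mol between the separate, relaxed molecules of the two sides, in electronic energy at B3LYP-D3(BJ)/def2-SVP in the gas phase. The first single point gives a reaction energy that comes to -9.1 kcal/mol between the separate, relaxed molecules of the two sides, in electronic energy at PBE0-D3(BJ)/def2-SVP//B3LYP-D3(BJ)/def2-SVP in the gas phase. The second gives a reaction energy that comes to -12.2 kcal/mol between the separate, relaxed molecules of the two sides, in electronic energy at ωB97X-D/def2-SVP//B3LYP-D3(BJ)/def2-SVP in the gas phase. The third gives a reaction energy that comes to -15.1 kcal/mol between the separate, relaxed molecules of the two sides, in electronic energy at ωB97X-D/def2-TZVP//B3LYP-D3(BJ)/def2-SVP in the gas phase. The fourth gives a reaction energy that comes to -13.5 kcal/mol between the separate, relaxed molecules of the two sides, in electronic energy at M06-2X/def2-TZVP//B3LYP-D3(BJ)/def2-SVP in the gas phase. The fifth gives a reaction energy that comes to -14.6 kcal/mol between the separate, relaxed molecules of the two sides, in electronic energy at ωB97M-V/def2-TZVP//B3LYP-D3(BJ)/def2-SVP in the gas phase.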